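`O=[C:6]=[CH:4]C(F)(F)F.CC(C)[C:8](C)=[C:1]=O`

Which of the bonds C4-C1, C6-C8, C4-C6 and C8-C1 have to be made, and which have to lose a bond order, in `O=[C:6]=[CH:4]C(F)(F)F.CC(C)[C:8](C)=[C:1]=O>>CC(C)[C@:8]1(C)[C:6](=O)[C@@H:4](C(F)(F)F)[C:1]1=O`?

As drawn, from left to right, this step is a [2+2] cycloaddition of two ketenes to a cyclobutane-1,3-dione.

C4-C1 and C6-C8 are the two bonds that have to be made, and neither exists in the starting molecules. No bond breaks outright. C4-C6 is drawn double on the left and drops to a single bond. C8-C1 is also drawn double on the left and drops to a single bond.

The ketene with the trifluoromethyl group is an open chain of oxygen, C6 and C4. C6 is two-coordinate, with a double bond to the oxygen and a double bond to C4. C4 bears one hydrogen and the trifluoromethyl group. The other ketene is an open chain of oxygen, C1 and C8. C1 is two-coordinate in the same way, and C8 bears a methyl group and an isopropyl group and has no hydrogen.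

Each new bond links the substituted carbon of one ketene to the carbonyl carbon of the other: C4 to C1, and C8 to C6. Every atom of both molecules ends up in the product, and the hydrogen on C4 stays there. The carbon-oxygen double bonds on C6 and C1 remain double as drawn, and the methyl, isopropyl and trifluoromethyl groups keep all their own bonds.

What is new in the product is a four-membered ring of carbon atoms, running C8, C6, C4, C1. Its two carbonyl carbons stand across the ring from each other, and each is now bonded to both C4 and C8. The product is drawn with a defined configuration at C4 and C8.

Counted from the separated molecules; in this class two molecules meet at the saddle point; all at B3LYP-D3(BJ)/def2-SVP, geometries and harmonic frequencies too, as ideal gases at 298.15 K and 1 atm each.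

The Gibbs free energy of activation is the electronic barrier plus the changes in zero-point energy and thermal enthalpy, plus the entropy term, which is minus the temperature times the change in entropy.

The barrier goes from 23.5 kcal/mol in electronic energy to 37.1 kcal/mol in free energy: by +13.6 kcal/mol.

The entropy term alone comes to +13.2 kcal/mol: at the saddle point two molecules move as one unit, and free motion has turned into vibration.

99 reactions of the class are counted: their median correction is +13.8 kcal/mol, and four of five run from +12.9 kcal/mol to +14.7 kcal/mol; here it lies inside that range.

A margin of 0.9 kcal/mol around the electronic barrier plus 13.8 kcal/mol took in at least four in five of these reactions: keep it for a further reaction.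

23.5 kcal/mol plus 13.8 kcal/mol makes 37.3 kcal/mol; computed: 37.1 kcal/mol; the gap, 0.2 kcal/mol, lies inside the margin.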